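`C/[CH:1]=[CH:5]/[CH2:9][Si:6](F)(F)F>>C[C@H:1]([CH:5]=[CH2:9])[Si:6](F)(F)F`

`F/[CH:1]=[CH:5]/[CH2:9][Si:6](F)(F)F>>F[C@H:1]([CH:5]=[CH2:9])[Si:6](F)(F)F`

One class holds both reactions shown: taken from left to right as drawn, either one is a 1,3-silyl shift of an allylsilane.

One swap separates the two structures: the methyl member has a methyl group on C1, and the fluoro member has a fluorine atom there. Left-hand side, in each member: an open chain of C1, C5 and C9, with the double bond between C1 and C5 and the trifluorosilyl group attached to C9 through Si6. Right-hand side, in each member: an isomer of that chain, with the trifluorosilyl group on C1 and C9 as a methylene end. New on the right: the Si6-C1 bond. Gone from the left: the Si6-C9 bond. C1-C5 drops to a single bond, and C5-C9 rises to a double bond. The swapped group sits directly on C1 on both sides, so it is on an atom whose bonds change. On the left, it stands at the opposite end of the chain from C9. On the right, it shares C1 with Si6.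

One definition serves both members: right-hand side less left-hand side, taken between the reactant and the product, each at its lowest located minimum; at neither level is a structure relaxed again: reactants and products stand as optimised at B3LYP-D3(BJ)/def2-SVP; the four reaction energies are electronic energies, computed for the gas phase; lower means further towards the negative; at 1.0 kcal/mol or less apart, two reaction energies are too close to call.

The reaction energies at M06-2X/def2-TZVP are 3.9 kcal/mol (the methyl member) and 9.0 kcal/mol (the fluoro member); the two differ by 5.1 kcal/mol, with the methyl member the lower.

The methyl member's reaction energy at ωB97M-V/def2-TZVP amounts to 3.8 kcal/mol, the fluoro member's to 8.7 kcal/mol: the methyl member is lower in reaction energy by 4.9 kcal/mol.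

The fluoro member's reaction energy less the methyl member's equals the energy of an exchange on paper, in which the fluoro member's reaction runs forwards and the methyl member's backwards.

On going from M06-2X/def2-TZVP to ωB97M-V/def2-TZVP the reaction energy of the methyl member shifts by -0.1 kcal/mol, the one of the fluoro member by -0.3 kcal/mol; that takes the difference from +5.1 kcal/mol to +4.9 kcal/mol: a change of 0.2 kcal/mol.

The count for this class covers 245 pairs built from 186 reactions: by size, reaction energies shift by 0.5 kcal/mol in the median and differences change by 0.2 kcal/mol; eight in ten differences change by no more than 0.6 kcal/mol; a lower member is named at M06-2X/def2-TZVP in 123 pairs; at ωB97M-V/def2-TZVP that member stays lower in 99, gives way in none, and the call is too close in 24; this pair is part of that count.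

If a further pair from the class is to be judged, no correction is applied: the difference at M06-2X/def2-TZVP is taken over at ωB97M-V/def2-TZVP, and eight times out of ten that misses by 0.6 kcal/mol or less; in 99 of the 123 ranked pairs the lower member stays the same; single reaction energies are shifted at least twice as much, 0.5 kcal/mol against 0.2 kcal/mol in the median; the counts compare one setting with the other and give no verdict on either level.

The rule, applied to this pair, misses by 0.2 kcal/mol, within the 0.6 kcal/mol allowed; the ranking is the same both times: the methyl member lies lower at M06-2X/def2-TZVP and at ωB97M-V/def2-TZVP.

How often such an estimate holds was counted on some computed cases of the class; for further cases it may hold less often.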